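In `C[C:3](C)([CH3:1])[N+:7](C)(C)[O-:6]` the carbon C3 carries three methyl groups and the nitrogen N7. One of those methyl groups is C1, which bears H1. N7 in turn carries two methyl groups and the oxygen O6, with a formal positive charge on N7 and a formal negative charge on O6.

Which bonds have to change? The products are `C[C:3](C)=[CH2:1]` and `C[N:7](C)[OH:6]`. H1-O6 forms, H1-C1 breaks and C3-N7 breaks, all in the same step. C1-C3 rises to a double bond.

What would one expect from the structures alone? The forecaster reasoned that O6 would act as an internal base toward a methyl hydrogen. The forecaster thought that the tertiary C3 should ease the step. It reasoned that a methyl hydrogen would be somewhat harder to remove, but that the oxygen base should be strong and well placed. The forecaster pictured the hydrogen roughly midway between carbon and oxygen. It expected the old bond to carbon to be clearly stretched and the new bond to oxygen to be still longer than in the product. The forecaster judged that the loss of the bond to carbon would be slightly further along than the making of the bond to oxygen.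

Where do the atoms stand at the saddle point? The optimised structure has H1-O6 at 1.33 Å and H1-C1 at 1.28 Å and C3-N7 at 2.23 Å at the transition state. For the new bond to oxygen, the forecast of 1.22 Å for H1-O6 was 0.11 Å too short, which counts as a hit. The forecast of 1.38 Å for H1-C1 was 0.10 Å too long, which counts as a hit.

How far has each bond come? A convention is needed here: the charges are IAO charges and the bond orders are of Wiberg's kind, in the IAO basis, at B3LYP-D3(BJ)/def2-SVP. By that measure H1-O6 has made 42% of its change in bond order at the transition state, and H1-C1 has made 43% of its change in bond order. Concerning the hydrogen transfer, the blind forecast that H1-C1 would be further along than H1-O6 at the transition state does not hold: at the transition state, H1-C1 and H1-O6 are about equally far along. As for the link to nitrogen, C3-N7 has made 59% of its change in bond order at the transition state. Over the whole set, the three forming and breaking bonds have made 48% of their change in bond order on average, and the transition state is central.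

Which atoms move along the reaction coordinate there? The saddle point has a single imaginary frequency of 719i cm-1. In that motion, of the stretching of the three forming and breaking bonds in the imaginary mode, H1-O6 makes up 59%, while of the stretching of the three forming and breaking bonds in the imaginary mode, C3-N7 makes up 2%.

How high is the climb, and where does the step end? For the energies, the level is ωB97M-V/def2-TZVP//B3LYP-D3(BJ)/def2-SVP in the gas phase and the energies are given in electronic energy, unless something else is named; a barrier is counted from the minimum at the reactant end of the path. The calculation finds a 27.1 kcal/mol barrier in electronic energy above the minimum at the reactant end of the path at ωB97M-V/def2-TZVP//B3LYP-D3(BJ)/def2-SVP in the gas phase. The two products, still side by side, lie at a reaction energy in electronic energy between the minima at the two ends of the path at ωB97M-V/def2-TZVP//B3LYP-D3(BJ)/def2-SVP in the gas phase that comes to -1.7 kcal/mol. Regarding the height, the blind forecast of 27.0 kcal/mol for the barrier in electronic energy above the minimum at the reactant end of the path at ωB97M-V/def2-TZVP//B3LYP-D3(BJ)/def2-SVP in the gas phase was 0.1 kcal/mol too low, which counts as a hit.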